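`N#CC[N:8]=[N+:3]=[N-:2].C/[CH:5]=[CH:4]\C#N>>C[C@H:5]1[N:2]=[N:3][N:8](CC#N)[C@H:4]1C#N`

Of the three nitrogen atoms of the azide group, the one bound to the methylene carbon, the central one and the terminal one, whose charge changes most on the way to the transition state?

As drawn, an azide that bears a cyanomethyl group meets an alkene with a methyl group at one end and a cyano group at the other. The new bonds N8-C4 and N2-C5 form, and a ring of five atoms closes.

The azide is `N#CC[N:8]=[N+:3]=[N-:2]`, the alkene is `C/[CH:5]=[CH:4]\C#N`, and the ring product is `C[C@H:5]1[N:2]=[N:3][N:8](CC#N)[C@H:4]1C#N`. For azide and alkene, the reactant end of the path is one complex in which the two partners lie side by side.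

Reactant end of the path, transition state, product end: in that order, the labelled atoms' IAO charges, at B3LYP-D3(BJ)/def2-SVP, in e: N8 -0.28, -0.19, -0.11; N3 0.34, 0.18, -0.01; N2 -0.20, -0.15, -0.17; C4 -0.21, -0.16, -0.07; C5 -0.05, -0.08, -0.02.

In the calculation, among the labelled atoms N3 has become more negative by 0.16 e on the way to the transition state, more than any other. N3 is the central nitrogen of the azide group, drawn with a formal positive charge between N8 and N2.

By the transition state about half of the shift in charge on the labelled atoms has taken place.

Taking the azide and the alkene each as a whole, neither partner's net charge reaches 0.05 e at the transition state.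

Again reactant end, transition state, product end of the path: the Wiberg orders (IAO basis, at B3LYP-D3(BJ)/def2-SVP) of the bonds that change: N8-C4 0.00, 0.31, 0.96; N2-C5 0.00, 0.43, 0.98; N8-N3 1.54, 1.42, 1.11; C4-C5 1.81, 1.41, 0.95; N3-N2 2.30, 2.05, 1.85.

The synchronicity at the transition state is 0.85: it is counted only over the bonds that form or break (N8-C4 and N2-C5), not over those that only change their order, and 1 would mean that all of them have gone through the same share of their change in bond order.

Added up over the changing bonds that end at one atom, the Wiberg orders at the reactant end of the path, at the transition state and at the product end come to: N3 (N8-N3 and N3-N2): 3.84, 3.47, 2.96, at the transition state neither lowest nor highest by as much as 0.10.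

For the closure of the ring from the azide group and the alkene carbons the calculation gives a barrier of 20.4 kcal/mol in electronic energy above the separated molecules at ωB97M-V/def2-TZVP//B3LYP-D3(BJ)/def2-SVP in the gas phase.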